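`C[C:1](O[CH:3]=[O:8])=[C:9](C)C`

Let us begin with the ring in which the bonds change: C1, C3, O8 and C9, four reacting atoms in a ring at the saddle point. We draw the reactant, `C[C:1](O[CH:3]=[O:8])=[C:9](C)C`. C1 and C9 are the two alkene carbons, C9 carrying two methyl groups and C1 carrying one methyl group and the ester oxygen. That oxygen leads on to the formyl carbon C3, which is double-bonded to O8. Now the product, `C[C:1]12O[CH:3]1[O:8][C:9]2(C)C`. C1-C3 forms and C9-O8 forms. C1-C9 drops to a single bond, and C3-O8 drops to a single bond as well. So the carbonyl group adds across the alkene within one molecule, and the ester oxygen that already joins C1 to C3 ends up in a ring of three atoms beside the new ring of four atoms.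

What does this closure cost, and where does the bicyclic product lie against the open ester? And how much does the answer move when we change the level while leaving the structures alone? Before any energy goes on the board, we fix our convention: the level is B3LYP-D3(BJ)/def2-SVP in the gas phase and the energies are given in electronic energy, unless something else is named; a barrier is counted from the minimum at the reactant end of the path.

For the climb to the saddle point, we write down a barrier of 76.7 kcal/mol in electronic energy above the minimum at the reactant end of the path at B3LYP-D3(BJ)/def2-SVP in the gas phase. For the two ends of the path, the calculation finds a reaction energy in electronic energy between the minima at the two ends of the path at B3LYP-D3(BJ)/def2-SVP in the gas phase that comes to 39.6 kcal/mol.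

Now we take away the dispersion term and evaluate the same structures again, which leaves us with a barrier of 77.1 kcal/mol in electronic energy above the minimum at the reactant end of the path at B3LYP/def2-SVP//B3LYP-D3(BJ)/def2-SVP in the gas phase. Put as a difference, at B3LYP-D3(BJ)/def2-SVP, in electronic energy, the D3(BJ) dispersion term moves the barrier, counted from the minimum at the reactant end of the path, by 0.4 kcal/mol, which counts as about the same. The product end comes with a reaction energy in electronic energy between the minima at the two ends of the path at B3LYP/def2-SVP//B3LYP-D3(BJ)/def2-SVP in the gas phase that comes to 39.3 kcal/mol.

Then we go on to the third level on our board, where we have a barrier of 75.2 kcal/mol in electronic energy above the minimum at the reactant end of the path at ωB97M-V/def2-TZVP//B3LYP-D3(BJ)/def2-SVP in the gas phase. Here the computed product end has a reaction energy in electronic energy between the minima at the two ends of the path at ωB97M-V/def2-TZVP//B3LYP-D3(BJ)/def2-SVP in the gas phase that comes to 33.7 kcal/mol. Against the level of the geometry, in electronic energy in the gas phase, the change from B3LYP-D3(BJ)/def2-SVP to ωB97M-V/def2-TZVP//B3LYP-D3(BJ)/def2-SVP lowers the barrier, counted from the minimum at the reactant end of the path, by 1.5 kcal/mol.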